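Look at the drawing with me before we touch any energy. The azide `COC(=O)[N:2]=[N+:6]=[N-:5]` carries the ester group on N2, N5 stands free at the other end of the azide chain, and N6 sits between them. Its partner here is the alkyne `C[C:8]#[C:1]C(F)(F)F`, with a methyl group on C8 and the trifluoromethyl group on C1. Written out, the reaction is `COC(=O)[N:2]=[N+:6]=[N-:5].C[C:8]#[C:1]C(F)(F)F>>COC(=O)[n:2]1[n:6][n:5][c:8](C)[c:1]1C(F)(F)F`.

What happens? Two bonds form, N2-C1 and N5-C8, and a five-membered ring closes, with the ester group on N2 and the methyl group on C8.

What changes from one member to the next? The azide stays the same, and so does the methyl group on C8; the group on C1 is the one position that varies. The methoxymethyl member, `C[C:8]#[C:1]COC`, has one carbon between C1 and its oxygen. The methoxy member, `C[C:8]#[C:1]OC`, has oxygen bonded directly to C1. The ethyl member, `C[C:8]#[C:1]CC`, has a plain two-carbon chain on C1. The hydroxymethyl member, `C[C:8]#[C:1]CO`, again has one carbon between C1 and oxygen, and that oxygen bears a hydrogen. Sort them by the atom attached to C1: oxygen in the methoxy member, carbon in the other four.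

What would you expect from these drawings alone? The forecaster reasoned that the ester group would make the azide electron-poor. It reasoned that electron-rich alkynes would then react most easily. A donor on C1 should push electron density onto C8, and N5 should attack that carbon. The forecaster expected that the methoxy member would have the lowest barrier. The forecaster expected that the trifluoromethyl member would have the highest, because its acceptor group should drain the alkyne. Ethyl was thought to be the plain reference between them. The hydroxymethyl member should lie below ethyl because its hydroxyl could reach the carbonyl oxygen of the ester group. The methoxymethyl member should lie above ethyl because its oxygen would withdraw electrons mildly.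

How high are the climbs? One convention for all that comes: unless something else is named, barriers are counted from the separated molecules and given in electronic energy, in the gas phase, at ωB97M-V/def2-TZVP//B3LYP-D3(BJ)/def2-SVP. Now the five barriers: the blind forecast that the barriers would rise in the order the methoxy member, the hydroxymethyl member, the ethyl member, the methoxymethyl member and the trifluoromethyl member holds as far as the calculation tells them apart: in rising order of the barrier in electronic energy above the separated molecules at ωB97M-V/def2-TZVP//B3LYP-D3(BJ)/def2-SVP in the gas phase: the hydroxymethyl member, 16.3 kcal/mol, and the methoxy member, 17.3 kcal/mol, about the same; the methoxymethyl member, 20.3 kcal/mol, and the ethyl member, 21.1 kcal/mol, and the trifluoromethyl member, 21.2 kcal/mol, about the same. The series spans a range of 4.9 kcal/mol between the lowest and the highest value of the barrier in electronic energy above the separated molecules at ωB97M-V/def2-TZVP//B3LYP-D3(BJ)/def2-SVP in the gas phase in the series.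

What does the transition state look like? For the terms we use there, by bond order is meant the Wiberg bond order in the IAO basis, by charge the IAO charge, at B3LYP-D3(BJ)/def2-SVP. The transition state is early in all five members. Set two members side by side: the two forming bonds have made 21% of their change in bond order on average at the transition state of the methoxy member, and the two forming bonds have made 23% of their change in bond order on average at the transition state of the trifluoromethyl member.

How evenly do the bonds change? You find a synchronicity of 0.96 at the transition state of the trifluoromethyl member and a synchronicity of 0.90 at the transition state of the methoxymethyl member. The remaining three show a synchronicity of 0.62 at the transition state of the methoxy member, a synchronicity of 0.88 at the transition state of the ethyl member and a synchronicity of 0.84 at the transition state of the hydroxymethyl member. At the transition state of the trifluoromethyl member, N5-C8 and N2-C1 are about equally far along.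

Does the reaction energy go along with the barrier here? In rising order of the reaction energy in electronic energy between the separate, relaxed molecules of the two sides at ωB97M-V/def2-TZVP//B3LYP-D3(BJ)/def2-SVP in the gas phase: the methoxy member, -70.1 kcal/mol; the hydroxymethyl member, -69.0 kcal/mol; the ethyl member, -66.0 kcal/mol, and the methoxymethyl member, -65.8 kcal/mol, about the same; the trifluoromethyl member, -63.6 kcal/mol.

Among the five members, in every pair that differs in both, the lower barrier in electronic energy above the separated molecules at ωB97M-V/def2-TZVP//B3LYP-D3(BJ)/def2-SVP in the gas phase goes with the lower reaction energy between the separate, relaxed molecules of the two sides.

What about the charge on C8? In rising order of the charge on C8 at the transition state: the methoxy member, -0.10 e; the ethyl member, -0.06 e, and the hydroxymethyl member, -0.04 e, and the methoxymethyl member, -0.04 e, about the same; the trifluoromethyl member, 0.02 e.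

Among the five members, in every pair that differs in both, the lower barrier in electronic energy above the separated molecules at ωB97M-V/def2-TZVP//B3LYP-D3(BJ)/def2-SVP in the gas phase goes with the more negative charge on C8 at the transition state; in two further pairs the barrier differs though that charge does not.

Turn now to C1, where you find -0.09 e on C1 at the transition state of the trifluoromethyl member, -0.02 e on C1 at the transition state of the methoxymethyl member and 0.20 e on C1 at the transition state of the methoxy member. For the two remaining members, C1 carries 0.01 e on C1 at the transition state of the ethyl member and 0.00 e on C1 at the transition state of the hydroxymethyl member.

Among the five members, in every pair that differs in both, the lower barrier in electronic energy above the separated molecules at ωB97M-V/def2-TZVP//B3LYP-D3(BJ)/def2-SVP in the gas phase goes with the more positive charge on C1 at the transition state; in two further pairs the barrier differs though that charge does not.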